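Given `COC(=O)[c:7]1nc[cH:8][n:3][n:5]1.C[C:1]#[CH:6]>>COC(=O)[c:7]1nc[cH:8][c:1](C)[cH:6]1.[N:3]#[N:5]`, with C7-C6 and C8-C1 to be made and C7-N5 and N3-C8 to be broken, what does each molecule bring to these changes, and how high is the barrier of the step?

As drawn, from left to right, this step is a Diels-Alder reaction of a triazine or pyridazine with an alkyne in which dinitrogen leaves in the same kinetic step. From the saddle point the path followed at this level leads down to the aromatic ring and dinitrogen and passes the bicyclic adduct's geometry without stopping at a minimum.

The triazine `COC(=O)[c:7]1nc[cH:8][n:3][n:5]1` carries a methyl ester group on C7 and a hydrogen on C8. In its six-membered ring, C7 is bonded to N5, N5 to N3 and N3 to C8, which links the two reacting carbons through the pair of adjacent nitrogens. The alkyne `[CH:6]#[C:1]C` is propyne: its triple bond joins C1, which carries the methyl group, to C6, which carries a hydrogen. C6 bonds to C7 and C1 bonds to C8, so the two alkyne carbons take the place of N5 and N3 in the ring, and the C1-C6 triple bond becomes an aromatic ring bond. These two nitrogens leave as `N#N`, joined by a triple bond. The new ring of `COC(=O)[c:7]1[cH:6][c:1](C)[cH:8]cn1` is a pyridine, in which C7 bears the ester group and the new bond to C6, while C8 bears its hydrogen and the new bond to C1.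

In this class two molecules meet at the saddle point; level, geometries and harmonic frequencies: B3LYP-D3(BJ)/def2-SVP, gas phase; both barriers count from the separated molecules. Zero-point energy is what a molecule's vibrations keep at absolute zero; a barrier takes in its change from starting point to saddle point. The electronic barrier of this step, 18.5 kcal/mol, becomes 19.5 kcal/mol with zero-point energy: the correction amounts to +1.0 kcal/mol. Four in five corrections among 296 counted steps of this class fall between +0.5 kcal/mol and +1.1 kcal/mol; the median is +0.8 kcal/mol; the step told here lies inside that range. With 0.8 kcal/mol added, the electronic barrier met the barrier with zero-point energy within 0.3 kcal/mol in at least four of five counted steps; the same serves for a further step of the class. For this step the sum is 19.3 kcal/mol, the computed barrier 19.5 kcal/mol: a gap of 0.2 kcal/mol, inside the margin.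

How often such an estimate holds was counted on some computed cases of the class; for further cases it may hold less often.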